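Two bonds have to form in `Cl[C:7]1=[CH:5]C[CH:1]=[CH:6]1.C/[N:9]=[CH:4]/c1cccc(F)c1>>C[N:9]1[C@H:5]2C[C@H:1]([CH:6]=[C:7]2Cl)[C@@H:4]1c1cccc(F)c1`: C1-C4 and C5-N9. The five-membered ring supplies C1 and C5 as the ends of its diene, and the heterodienophile supplies C4 and N9. C4-N9 drops to a single bond. C1-C6 and C7-C5 each drop to a single bond, and C6-C7 rises to a double bond. The chlorine stays on C7, the fluorophenyl ring stays on C4 and the methyl group stays on N9. The methylene carbon that joins C1 to C5 ends up as a one-atom bridge of the bicyclic product. As drawn, from left to right, this step is a hetero-Diels-Alder reaction of a diene with a heterodienophile. In the calculation the transition state is endo, and the reacting atoms form a ring of six atoms.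

How high is the barrier of this one saddle point? Does the number stay put when the kind of energy changes, when the level of theory changes, or when a continuum solvent enters? And where does the step end, relative to its start? The setting, unless another is named: electronic energy, ωB97M-V/def2-TZVP//B3LYP-D3(BJ)/def2-SVP, the gas phase, with a barrier measured from the separated molecules. On that footing the calculation gives a 25.8 kcal/mol barrier at ωB97M-V/def2-TZVP//B3LYP-D3(BJ)/def2-SVP in the gas phase, in electronic energy, above the separated molecules.

The bare electronic energy opens a sequence of kinds of energy, and vibrational terms enter next. Next stands a 27.6 kcal/mol barrier at ωB97M-V/def2-TZVP//B3LYP-D3(BJ)/def2-SVP in the gas phase, in electronic energy with zero-point energy, above the separated molecules. Then comes a 26.9 kcal/mol barrier at ωB97M-V/def2-TZVP//B3LYP-D3(BJ)/def2-SVP in the gas phase, in enthalpy, above the separated molecules. The free energy brings a 41.3 kcal/mol barrier at ωB97M-V/def2-TZVP//B3LYP-D3(BJ)/def2-SVP in the gas phase, in free energy (harmonic, 1 atm), above the separated molecules. The treatment of low modes after Grimme places the entropy of each vibration between that of a harmonic oscillator and that of a free rotor, closer to the rotor the softer the vibration, while zero-point energy and enthalpy stay harmonic. That treatment leads to a 42.1 kcal/mol barrier at ωB97M-V/def2-TZVP//B3LYP-D3(BJ)/def2-SVP in the gas phase, in free energy (low modes after Grimme, 1 atm), above the separated molecules. The standard state is the last choice among the kinds of energy, and it applies to both vibrational treatments. One entry is a 39.4 kcal/mol barrier at ωB97M-V/def2-TZVP//B3LYP-D3(BJ)/def2-SVP in the gas phase, in free energy (harmonic, 1 M), above the separated molecules. The other is a 40.2 kcal/mol barrier at ωB97M-V/def2-TZVP//B3LYP-D3(BJ)/def2-SVP in the gas phase, in free energy (low modes after Grimme, 1 M), above the separated molecules.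

Now the level of theory, with the geometries held fixed. Level after level on the same structures (the saddle point and the minima on both sides, from B3LYP-D3(BJ)/def2-SVP), the barrier in electronic energy above the separated molecules in the gas phase reads 20.2 kcal/mol at B3LYP-D3(BJ)/def2-SVP, 26.0 kcal/mol at M06-2X/def2-TZVP, 17.5 kcal/mol at PBE0-D3(BJ)/def2-SVP, 26.0 kcal/mol at ωB97X-D/6-311+G(d,p) and 25.8 kcal/mol at ωB97M-V/def2-TZVP. Each of these entries can also be set against the geometry's own level. Going from B3LYP-D3(BJ)/def2-SVP to M06-2X/def2-TZVP//B3LYP-D3(BJ)/def2-SVP, in electronic energy in the gas phase, raises the barrier, counted from the separated molecules, by 5.8 kcal/mol. Going from B3LYP-D3(BJ)/def2-SVP to ωB97X-D/6-311+G(d,p)//B3LYP-D3(BJ)/def2-SVP, in electronic energy in the gas phase, raises the barrier, counted from the separated molecules, by 5.8 kcal/mol. Going from B3LYP-D3(BJ)/def2-SVP to PBE0-D3(BJ)/def2-SVP//B3LYP-D3(BJ)/def2-SVP, in electronic energy in the gas phase, lowers the barrier, counted from the separated molecules, by 2.7 kcal/mol.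

Continuum solvent models come last, and the first solvent has two of them. At B3LYP-D3(BJ)/def2-SVP, in electronic energy, a conductor-like polarizable continuum model of acetonitrile in place of the gas phase raises the barrier, counted from the separated molecules, by 1.1 kcal/mol. At B3LYP-D3(BJ)/def2-SVP, in electronic energy, the SMD (solvation model based on density) continuum model of acetonitrile in place of the gas phase raises the barrier, counted from the separated molecules, by 1.6 kcal/mol. The second solvent also has two. At B3LYP-D3(BJ)/def2-SVP, in electronic energy, a conductor-like polarizable continuum model of toluene in place of the gas phase moves the barrier, counted from the separated molecules, by 0.6 kcal/mol: the two values count as about the same. At B3LYP-D3(BJ)/def2-SVP, in electronic energy, the SMD (solvation model based on density) continuum model of toluene in place of the gas phase raises the barrier, counted from the separated molecules, by 1.7 kcal/mol.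

The last question concerns the other end of the path. The step has a reaction energy of -10.7 kcal/mol at ωB97M-V/def2-TZVP//B3LYP-D3(BJ)/def2-SVP in the gas phase, in electronic energy, between the minima at the two ends of the path. The geometry's own level gives a reaction energy of -6.4 kcal/mol at B3LYP-D3(BJ)/def2-SVP in the gas phase, in electronic energy, between the minima at the two ends of the path.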